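A: In `Cc1ccc([C:4]#[N+:8][CH-:10]/[CH:5]=[CH:7]\[CH3:3])cc1>>Cc1ccc(/[CH:4]=[N:8]/[CH:10]=[CH:5]\[CH:7]=[CH2:3])cc1`, H3-C4 has to form and H3-C3 has to break.

B: Where does H3 start, and where does it land?

A: It starts on C3, the methyl carbon, and lands on C4, the nitrile carbon that carries the aryl ring. Between them runs the chain through C7, C5, C10 and N8.

B: What changes along that chain in the drawing?

A: C3-C7 rises to a double bond, C5-C10 rises to a double bond, C7-C5 drops to a single bond, and C4-N8 drops from a triple to a double bond. The formal charges on N8 and C10 are gone in the product.

B: And the class of the step?

A: As drawn, from left to right, this step is a [1,6] shift of hydrogen from a methyl group, cis to the dipole on the far carbon of the vinyl group, to the nitrile carbon of a C-vinyl nitrile ylide, giving a 2-azatriene.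

B: Where do the structures come from?

A: The saddle point and the minima on both sides were optimised at B3LYP-D3(BJ)/def2-SVP. Each other level here is a single point on those geometries.

B: Then two questions stay open. How high is the saddle point above the reactant, and how far does that number differ from level to level?

A: What follows is electronic energy at B3LYP-D3(BJ)/def2-SVP in the gas phase, with each barrier counted from the reactant at its lowest located minimum, wherever nothing else is named. For the saddle point, the calculation arrives at a barrier that comes to 10.5 kcal/mol in electronic energy above the reactant at its lowest located minimum at B3LYP-D3(BJ)/def2-SVP in the gas phase.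

B: And the product?

A: That end of the path stands at a reaction energy of -27.6 kcal/mol in electronic energy between the reactant and the product, each at its lowest located minimum at B3LYP-D3(BJ)/def2-SVP in the gas phase.

B: Now change the basis set and take B3LYP-D3(BJ)/6-31G(d).

A: On those geometries, the step shows a barrier that comes to 10.8 kcal/mol in electronic energy above the reactant at its lowest located minimum at B3LYP-D3(BJ)/6-31G(d)//B3LYP-D3(BJ)/def2-SVP in the gas phase. For the product side, it yields a reaction energy of -28.8 kcal/mol in electronic energy between the reactant and the product, each at its lowest located minimum at B3LYP-D3(BJ)/6-31G(d)//B3LYP-D3(BJ)/def2-SVP in the gas phase.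

B: What is the shift in the barrier?

A: With B3LYP-D3(BJ)/def2-SVP as the reference, B3LYP-D3(BJ)/6-31G(d)//B3LYP-D3(BJ)/def2-SVP moves the barrier, counted from the reactant at its lowest located minimum, by no more than 0.3 kcal/mol, in electronic energy in the gas phase: the two values count as about the same.

B: Next comes another functional with another basis set, ωB97M-V/def2-TZVP.

A: On the same geometries, the step shows a barrier that comes to 13.2 kcal/mol in electronic energy above the reactant at its lowest located minimum at ωB97M-V/def2-TZVP//B3LYP-D3(BJ)/def2-SVP in the gas phase. The product side comes out at a reaction energy of -30.7 kcal/mol in electronic energy between the reactant and the product, each at its lowest located minimum at ωB97M-V/def2-TZVP//B3LYP-D3(BJ)/def2-SVP in the gas phase.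

B: And the shift there?

A: With B3LYP-D3(BJ)/def2-SVP as the reference, ωB97M-V/def2-TZVP//B3LYP-D3(BJ)/def2-SVP gives a barrier, counted from the reactant at its lowest located minimum, that is 2.7 kcal/mol higher, in electronic energy in the gas phase.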